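I write the step down as drawn: `COC[N:3]=[N+:5]=[N-:6].CCC(=O)/[CH:4]=[CH:2]/C>>CCC(=O)[C@@H:4]1[N:6]=[N:5][N:3](COC)[C@H:2]1C`.

The forecaster judged the alkene with its ketone group to be electron-poor at first sight. As drawn, from left to right, this step is a 1,3-dipolar cycloaddition of an azide to an alkene. I fix the atoms: partner A is `COC[N:3]=[N+:5]=[N-:6]`, which bears N3, N5 and N6, and partner B is `C/[CH:2]=[CH:4]/C(=O)CC`, which bears C2 and C4. N3 carries the methoxymethyl group. C2 carries the methyl group, and C4 carries the ketone group. Two bonds form, N3-C2 and N6-C4. The product ring has five atoms: N3, N5, N6, C4 and C2.

Now the forecaster's reasoning, step by step. The main interaction should be donation from the azide's filled orbital into the alkene's empty orbital. The forecaster reasoned that this empty orbital is concentrated at C2. It reasoned, mistakenly, that the terminal nitrogen is usually the more nucleophilic end of an azide; that end is in fact the substituted nitrogen, here N3. From that mistaken premise it concluded that N3 at C2 and N6 at C4 would be a pairing short of the electronic ideal. The forecaster expected a barrier somewhat above the best azide additions to such alkenes. It assumed that the binding inside the complex would add to the climb. For the geometry, N3-C2 should be the more advanced bond, and N6-C4 should trail it. Both distances should sit in the usual range for cycloaddition transition states. The forecaster judged the two bonds to be at a middle stage of overlap, and it concluded that the transition state should be central.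

I commit to that picture and turn to the computed path. The path has a single stage, and its saddle point carries a single imaginary frequency of 371i cm-1. The geometry is s-cis: the carbonyl oxygen lies on the same side of its bond to C4 as the double bond C2-C4.

How long are the forming bonds at the saddle point? The calculation places an N3-C2 distance of 2.04 Å at the transition state. The forecast of 2.18 Å for N3-C2 is 0.14 Å longer than the calculated value and counts as a hit. The other contact comes next, and the optimised structure has an N6-C4 distance of 2.26 Å. The forecast of 2.32 Å for N6-C4 is 0.06 Å longer than the calculated value and counts as a hit. The finished ring has an N3-C2 distance of 1.47 Å at the product end of the path and an N6-C4 distance of 1.50 Å. Now the motion across the saddle point. Of the stretching of the two forming bonds in the imaginary mode, N3-C2 makes up 46%.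

How far have the bonds come? I fix the terms for this question: bond orders are Wiberg bond orders in the IAO basis and charges are IAO charges, at B3LYP-D3(BJ)/def2-SVP. At the saddle point I read N3-C2 with a bond order of 0.38 at the transition state and N6-C4 with a bond order of 0.30. The two forming bonds have made 35% of their change in bond order on average. The blind forecast that the transition state would be central does not hold: this is an early transition state. The bonds of the two partners stand beside these, with C2-C4 with a bond order of 1.45 at the transition state, N3-N5 with a bond order of 1.41 and N5-N6 with a bond order of 2.13.

Now the energy, and I settle the convention: unless something else is named, barriers are counted from the complex of the two partners and given in electronic energy, in the gas phase, at ωB97M-V/def2-TZVP//B3LYP-D3(BJ)/def2-SVP. Reshaping the partners comes at a price. The electronic distortion energy of partner A at B3LYP-D3(BJ)/def2-SVP in the gas phase, 19.7 kcal/mol, is larger than that of partner B, 7.9 kcal/mol. Once distorted, the two meet with an electronic interaction energy of -20.4 kcal/mol between the two distorted partners at the transition state at B3LYP-D3(BJ)/def2-SVP in the gas phase. Across the whole step I find a -23.1 kcal/mol reaction energy at ωB97M-V/def2-TZVP//B3LYP-D3(BJ)/def2-SVP in the gas phase, in electronic energy, between the minima at the two ends of the path. From the other starting point, the calculation gives a barrier of 7.3 kcal/mol at B3LYP-D3(BJ)/def2-SVP in the gas phase, in electronic energy, above the separated molecules. The climb in the convention I settled comes out as a barrier of 20.0 kcal/mol at ωB97M-V/def2-TZVP//B3LYP-D3(BJ)/def2-SVP in the gas phase, in electronic energy, above the complex of the two partners. The blind forecast of 22.0 kcal/mol for the barrier in electronic energy above the complex of the two partners at ωB97M-V/def2-TZVP//B3LYP-D3(BJ)/def2-SVP in the gas phase lies 2.0 kcal/mol over the calculated value and counts as a hit.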